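Student: How far along its path does the saddle point of this step lie, and where does that stand among steps of its kind: `C[C:7](=[O:1])[O:3][C@@H:5]1CCC[CH2:2]1>>C[C:7]([OH:1])=[O:3].C1C[CH:5]=[CH:2]C1`?

Tutor: Start with the bonds that have to be made and broken. H2-O1 forms, while H2-C2 and C5-O3 break. The step drawn here, read from left to right, is an ester pyrolysis (syn elimination of an acid from a carboxylic or carbonic ester). Now let us walk through the structures atom by atom, so that each label has its place in your mind.

The reactant `C[C:7](=[O:1])[O:3][CH:5]1CCC[CH2:2]1` is cyclopentyl acetate. At its acetate end, a methyl group sits on C7, and C7 carries two oxygens: O1 by a double bond and O3 by a single bond. O3 links C7 to C5, a member of a ring of five carbons. C5 bears O3, one hydrogen and two ring neighbours. One of those neighbours is C2, a ring methylene carbon that bears H2 and a second hydrogen. The ring holds three other methylene groups and carries no other substituent.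

Now follow the atoms through the step. H2 leaves C2 and ends up on O1, the oxygen drawn with the double bond to C7. O3 stays on C7 and parts from the ring. C2-C5 rises to a double bond. O3-C7 rises to a double bond, and C7-O1 drops to a single bond. The two oxygens are easy to mix up, so keep them apart by their labels.

The products are `C[C:7](=[O:3])[OH:1]`, acetic acid, and `[CH:2]1=[CH:5]CCC1`, cyclopentene. In the acid, O1 carries the former H2 as the hydroxyl oxygen and O3 is the carbonyl oxygen, so the two oxygens have traded roles. In cyclopentene the ring of five carbons is still there, with C2 and C5 each bearing one hydrogen and joined by the double bond.

At the saddle point the reacting atoms form a ring of six atoms: H2, O1, C7, O3, C5 and C2. Your question, then, is where on the path that ring of atoms stands.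

At B3LYP-D3(BJ)/def2-SVP in the gas phase: electronic energies, counted from the minimum at the reactant end of the path; a bond's progress is the share made of its change in Wiberg bond order between the path's two ends. This step's barrier is 40.5 kcal/mol and its reaction energy +8.9 kcal/mol. The saddle point in numbers: H2-O1 1.33 Å (bond order 0.34), H2-C2 1.29 Å (bond order 0.48) and C5-O3 2.08 Å (bond order 0.31). At the saddle point the three forming and breaking bonds have come 53% of their way on the mean; its class, 54 steps computed alike, has a median of 53%, with eight of ten from 50% to 55%: this step lies inside that span. Halved at the median of their reaction energies, +9.6 kcal/mol, these steps show a median of 52% at the saddle points of the less uphill half and of 54% in the other half: in this class the two halves do not part clearly; this step is of the less uphill half. Over 87 classes computed alike the classes' saddle points lie at a median of 27% in the most downhill third of the classes, by their median reaction energies (-107.9 kcal/mol to -31.5 kcal/mol), of 39% in the middle third and of 51% in the third at the uphill end (-9.5 kcal/mol to +39.7 kcal/mol); this step's class, at +9.6 kcal/mol, stands in the last third; for related steps textbooks know this direction, the more downhill the earlier the saddle point, as the Hammond postulate.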